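`Clc1cccc(CC[S@@H+:9][SiH2-:7])c1`

The reacting atoms on the left are S9, a sulfur with a positive formal charge, and Si7, a silicon with a negative formal charge, and H9 stands on S9. Besides Si7 and H9, S9 bears a two-carbon chain that runs to a benzene ring, and a chlorine atom sits on that ring meta to the chain. Si7 bears two hydrogens of its own. The step as drawn is `Clc1cccc(CC[S@@H+:9][SiH2-:7])c1>>Clc1cccc(CC[S:9][SiH3:7])c1`. As drawn, from left to right, this step is a shift of a hydrogen from sulfur to silicon in the Lewis adduct of a silylene with a single thiol molecule, the second half of the insertion into the S-H bond, computed in the gas phase.

The reactant, `[SiH2-:7][SH+:9]CCc1cccc(Cl)c1`, is a single molecule with opposite formal charges on two neighbouring atoms. The product, `[SiH3:7][S:9]CCc1cccc(Cl)c1`, is a single molecule with no formal charges, a thioether whose sulfur links the two-carbon chain to a silyl group. On the product side the new bond is Si7-H9, which puts a third hydrogen on the silicon. The bond that is gone is S9-H9, which leaves the sulfur with two single bonds. In the drawing of the reactant, S9 carries a stereo mark, and the drawing of the product has none.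

Both reaction energies are taken between the reactant and the product, each at its lowest located minimum, the reactant side's energy being taken off the product side's; in this class one molecule becomes another; a single level serves throughout, B3LYP-D3(BJ)/def2-SVP in the gas phase, for geometries and harmonic frequencies too. This step's reaction energy: -44.3 kcal/mol in electronic energy, -43.4 kcal/mol with zero-point energy; the correction is +0.9 kcal/mol. Zero-point energy is what vibrations hold even at absolute zero, and the correction is its change from the reactant side to the product side; as many molecules leave as entered, and what changes is how stiff the vibrations are. Over 17,607 computed steps of every class in which one molecule becomes another (up to 26 non-hydrogen atoms), the correction has a median of 0.0 kcal/mol, and four in five lie between -0.9 kcal/mol and +1.9 kcal/mol; without a class to go by, the rule by the count of molecules gives the estimate: the electronic reaction energy itself, with a margin of 1.9 kcal/mol. Taken by itself, this class has 141 counted steps with a median correction of +0.8 kcal/mol, and +0.7 kcal/mol to +1.0 kcal/mol holds four in five; this step lies inside that range. The class's own rule puts the reaction energy with zero-point energy of a further step of the class at its electronic reaction energy plus 0.8 kcal/mol, margin 0.2 kcal/mol, and at least four in five of the counted corrections lie that near the median; the margins told here describe the correction's spread, not the reaction energy's accuracy. Here the rule by the count of molecules leaves -44.3 kcal/mol as it stands, and the calculation gives -43.4 kcal/mol: a gap of 0.9 kcal/mol, inside that rule's margin of 1.9 kcal/mol. The class's rule on this step: -44.3 kcal/mol plus 0.8 kcal/mol gives -43.5 kcal/mol, which lies 0.1 kcal/mol from the computed -43.4 kcal/mol, inside the class's margin of 0.2 kcal/mol; on this step the class's rule is the closer of the two.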